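Read as drawn, the reaction is `c1(C)c(OCC(N(C[CH:3]=[CH2:8])c2[c:2]c(C(C)C)ccc2O)=O)ccc(c1)Cl>>O=C(COc1c(cc(cc1)Cl)C)N1C[CH:3][CH2:8][c:2]2c1c(O)ccc2C(C)C`. On the left, C2 is a ring carbon that bears neither hydrogen nor substituent and carries the unpaired electron. It stands between the ring carbon bearing the amide nitrogen and the ring carbon bearing the isopropyl group. A hydroxyl group sits on the other ring carbon next to the nitrogen-bearing one. The amide nitrogen also carries the allyl group, whose terminal methylene is C8 and whose internal carbon is C3. The drawing shows a six-membered ring closure by an aryl radical on an allyl group. In the product, C8-C2 is a new bond, C8-C3 falls to a single bond, and C3 carries the unpaired electron.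

Two questions of geometry come from this drawing. How far apart are C8 and C2 in the transition structure? And how far has C8-C3 moved there from its length in the reactant toward its length in the product? The computed structure shows C8-C2 at 2.31 Å at the transition state, beside C8-C3 of length 1.35 Å at the saddle point. On the left of the arrow, the allyl group has C8-C3 of length 1.32 Å in the path's first minimum. To the right of the arrow stand a C8-C3 distance of 1.49 Å in the path's last minimum and a C8-C2 distance of 1.52 Å at the path's product end.

What is the barrier, and where does the step finish? For the energies, barriers count from the minimum on the reactant side, in gas-phase electronic energy. The origin of energies and geometries is a neural network potential, OrbMol v2. The ring closure carries a barrier of 4.7 kcal/mol. The step finishes with a reaction energy that comes to -36.0 kcal/mol from one end of the path to the other. One initial conformer stands behind the barrier. The potential was built to copy ωB97M-V in def2-TZVPD.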